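`CC(C)C/[CH:7]=[CH:1]/[CH2:5][B:6](C)C`

Student: How does the boron atom B6 get from C5 over to C7, and what does the trip cost?

Tutor: Let us take it slowly, starting with the bonds. One bond has to be made and one has to be broken: in `CC(C)C/[CH:7]=[CH:1]/[CH2:5][B:6](C)C>>CC(C)C[C@@H:7]([B:6](C)C)[CH:1]=[CH2:5]`, B6-C7 forms and B6-C5 breaks.

Read the left side atom by atom. The reactant is `CC(C)C/[CH:7]=[CH:1]/[CH2:5][B:6](C)C`. B6 carries two methyl groups and is joined to the methylene carbon C5. C5 is joined to C1, and C1 is joined by a double bond to C7. C7 carries a hydrogen and a branched chain of four carbons.

Now the right side. The product is `CC(C)C[C@@H:7]([B:6](C)C)[CH:1]=[CH2:5]`. B6 still carries its two methyl groups, and it now stands on C7, which keeps the branched chain and has become a stereocentre. C5-C1 rises to a double bond, and C1-C7 drops to a single bond. On both sides B6 has three carbon neighbours. The three carbons C5, C1 and C7 all take part, while B6 alone changes its partner.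

As drawn, from left to right, this step is a 1,3-borotropic shift of an allylboron compound.

Three things stay open, and we will take them one at a time as we walk along the path: the place of the transition state, the progress of the bonds there, and the height of the barrier.

Two conventions belong here. Unless something else is named, an energy here is an electronic energy at B3LYP-D3(BJ)/def2-SVP in the gas phase, and a barrier is counted from the minimum at the reactant end of the path. The bond orders are of Wiberg's kind, in the IAO basis.

The path runs in one stage. Start from the reactant end and keep your eye on the two bonds at B6, namely B6-C7 and B6-C5. In the calculation, at 24% of the stretch of the path in which the bonds change the electronic energy at B3LYP-D3(BJ)/def2-SVP in the gas phase is 6.4 kcal/mol above the minimum at the reactant end of the path, with B6-C7 at 2.49 Å (bond order 0.17), B6-C5 at 1.60 Å (0.92).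

Now go on along the path, still with B6 in view. Where does the transition state lie? The transition state lies at 68% of the stretch of the path in which the bonds change. How far have the bond changes come there? Judged by how far the bond changes have come at the transition state, 58% on average (under 40% early, over 60% late), the transition state is central; the per cent of the stretch says where it lies on the way, which is another measure. And how high is the barrier? The calculation finds a 15.1 kcal/mol barrier in electronic energy above the minimum at the reactant end of the path at B3LYP-D3(BJ)/def2-SVP in the gas phase. Beside it stands a 12.4 kcal/mol barrier in electronic energy above the minimum at the reactant end of the path at ωB97M-V/def2-TZVP//B3LYP-D3(BJ)/def2-SVP in the gas phase.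

To read the saddle point itself, return to B6-C7 and B6-C5. In the optimised saddle point, at 68% of the stretch of the path in which the bonds change the electronic energy at B3LYP-D3(BJ)/def2-SVP in the gas phase is 15.1 kcal/mol above the minimum at the reactant end of the path, with B6-C7 at 1.76 Å (bond order 0.64), B6-C5 at 1.91 Å (0.52). To finish, at 68% of that stretch the path is not yet at its end: the energy there lies 10.9 kcal/mol above the minimum at the product end of the path. For the whole step, the calculation gives a reaction energy in electronic energy between the minima at the two ends of the path at B3LYP-D3(BJ)/def2-SVP in the gas phase that comes to 4.2 kcal/mol.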